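`Fc1cc(F)cc([C:4]2=[CH:2][CH:6]=[CH:8][CH2:3][S:7]2)c1`

What sits on the atoms that react? C4 carries the difluorophenyl group, is joined to S7 and is double-bonded to C2. C3 is a methylene carbon between S7 and C8. The ring as drawn has six atoms, one of them sulfur.

The step as drawn is `Fc1cc(F)cc([C:4]2=[CH:2][CH:6]=[CH:8][CH2:3][S:7]2)c1>>Fc1cc(F)cc([C:4](/[CH:2]=[CH:6]\[CH:8]=[CH2:3])=[S:7])c1`.

The step drawn here, read from left to right, is a six-electron ring opening of a 2H-thiopyran, in which the bond from sulfur to the saturated ring carbon breaks, to an open-chain thiocarbonyl compound with a cis middle double bond.

Which bonds change in the drawing? S7-C3 breaks. S7-C4, C3-C8 and C6-C2 each rise to a double bond, and C8-C6 and C2-C4 each drop to a single bond.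

What should the energies look like from the structures alone? The forecaster reasoned that the step would trade a carbon-sulfur sigma bond for a weaker carbon-sulfur pi bond. The conjugated chain of the open form should win back part of that cost. The open thioketone should therefore sit above the ring. The forecaster reasoned that the sigma bond being broken would be strong and the pi bond being formed weak. The aryl group on C4 should ease the climb by spreading the forming thiocarbonyl character.

How high is the saddle point? From here on, unless the sentence names something else, read every energy as electronic energy at ωB97M-V/def2-TZVP on geometries from B3LYP-D3(BJ)/def2-SVP in the gas phase and every barrier as measured from the reactant at its lowest located minimum. The calculation finds a 34.6 kcal/mol barrier at ωB97M-V/def2-TZVP//B3LYP-D3(BJ)/def2-SVP in the gas phase, in electronic energy, above the reactant at its lowest located minimum. The blind forecast of 30.0 kcal/mol for the barrier in electronic energy above the reactant at its lowest located minimum at ωB97M-V/def2-TZVP//B3LYP-D3(BJ)/def2-SVP in the gas phase turned out 4.6 kcal/mol too low.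

What happens to that height as the kind of energy changes? The first stop on the way is a 33.2 kcal/mol barrier at ωB97M-V/def2-TZVP//B3LYP-D3(BJ)/def2-SVP in the gas phase, in electronic energy with zero-point energy, above the reactant at its lowest located minimum. Next in line stands a 33.3 kcal/mol barrier at ωB97M-V/def2-TZVP//B3LYP-D3(BJ)/def2-SVP in the gas phase, in enthalpy, above the reactant at its lowest located minimum. The climb then comes to a 32.9 kcal/mol barrier at ωB97M-V/def2-TZVP//B3LYP-D3(BJ)/def2-SVP in the gas phase, in free energy (harmonic, 1 atm), above the reactant at its lowest located minimum.

The treatment of low modes after Grimme gives each vibration an entropy between that of a harmonic oscillator and that of a free rotor, closer to the rotor the softer the vibration, while zero-point energy and enthalpy stay harmonic. That treatment yields a 33.1 kcal/mol barrier at ωB97M-V/def2-TZVP//B3LYP-D3(BJ)/def2-SVP in the gas phase, in free energy (low modes after Grimme, 1 atm), above the reactant at its lowest located minimum. A change of standard state gives a 32.9 kcal/mol barrier at ωB97M-V/def2-TZVP//B3LYP-D3(BJ)/def2-SVP in the gas phase, in free energy (harmonic, 1 M), above the reactant at its lowest located minimum and a 33.1 kcal/mol barrier at ωB97M-V/def2-TZVP//B3LYP-D3(BJ)/def2-SVP in the gas phase, in free energy (low modes after Grimme, 1 M), above the reactant at its lowest located minimum.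

What do other levels make of the same geometries? The barrier in electronic energy above the reactant at its lowest located minimum in the gas phase, always with the saddle point and the minima on both sides as optimised at B3LYP-D3(BJ)/def2-SVP, comes to 27.4 kcal/mol at B3LYP-D3(BJ)/def2-SVP, 27.2 kcal/mol at B3LYP/6-31G(d), 32.4 kcal/mol at M06-2X/6-311+G(d,p), 33.0 kcal/mol at PBE0-D3(BJ)/def2-TZVP and 34.6 kcal/mol at ωB97M-V/def2-TZVP. Taking them in turn, with B3LYP-D3(BJ)/def2-SVP as the reference, B3LYP/6-31G(d)//B3LYP-D3(BJ)/def2-SVP moves the barrier, counted from the reactant at its lowest located minimum, by no more than 0.2 kcal/mol, in electronic energy in the gas phase: the two values count as about the same. Next, with B3LYP-D3(BJ)/def2-SVP as the reference, M06-2X/6-311+G(d,p)//B3LYP-D3(BJ)/def2-SVP gives a barrier, counted from the reactant at its lowest located minimum, that is 5.0 kcal/mol higher, in electronic energy in the gas phase. Then, with B3LYP-D3(BJ)/def2-SVP as the reference, PBE0-D3(BJ)/def2-TZVP//B3LYP-D3(BJ)/def2-SVP gives a barrier, counted from the reactant at its lowest located minimum, that is 5.6 kcal/mol higher, in electronic energy in the gas phase.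

Does a surrounding continuum move the saddle point? In the first case, at B3LYP-D3(BJ)/def2-SVP, in electronic energy, a conductor-like polarizable continuum model of acetonitrile in place of the gas phase moves the barrier, counted from the reactant at its lowest located minimum, by 0.1 kcal/mol: the two values count as about the same. In the second, at B3LYP-D3(BJ)/def2-SVP, in electronic energy, the SMD (solvation model based on density) continuum model of acetonitrile in place of the gas phase moves the barrier, counted from the reactant at its lowest located minimum, by 0.1 kcal/mol: the two values count as about the same. In the third, at B3LYP-D3(BJ)/def2-SVP, in electronic energy, a conductor-like polarizable continuum model of toluene in place of the gas phase moves the barrier, counted from the reactant at its lowest located minimum, by 0.0 kcal/mol: the two values count as about the same. In the fourth, at B3LYP-D3(BJ)/def2-SVP, in electronic energy, the SMD (solvation model based on density) continuum model of toluene in place of the gas phase moves the barrier, counted from the reactant at its lowest located minimum, by 0.1 kcal/mol: the two values count as about the same.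

Where does the step lead? The step ends with a 25.3 kcal/mol reaction energy at ωB97M-V/def2-TZVP//B3LYP-D3(BJ)/def2-SVP in the gas phase, in electronic energy, between the minima at the two ends of the path. It also has a 20.2 kcal/mol reaction energy at B3LYP-D3(BJ)/def2-SVP in the gas phase, in electronic energy, between the minima at the two ends of the path. The calculation adds a 21.4 kcal/mol reaction energy at ωB97M-V/def2-TZVP//B3LYP-D3(BJ)/def2-SVP in the gas phase, in electronic energy, between the reactant and the product, each at its lowest located minimum. The blind forecast of 11.0 kcal/mol for the reaction energy in electronic energy between the reactant and the product, each at its lowest located minimum at ωB97M-V/def2-TZVP//B3LYP-D3(BJ)/def2-SVP in the gas phase turned out 10.4 kcal/mol too low.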